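`[Cl:9][C:4][Cl:3].CC(=O)[C:2]#[C:5]C(C)(C)C`

Look at the structures before anything else, and look at what sits on the reacting atoms. C4 carries two chlorines, Cl9 and Cl3, and nothing more. C2 and C5 are the two ends of a triple bond. C2 bears an acetyl group and C5 bears a tert-butyl group. What happens when these two molecules meet? Here is the step as drawn: `[Cl:9][C:4][Cl:3].CC(=O)[C:2]#[C:5]C(C)(C)C>>CC(=O)[C:2]1=[C:5](C(C)(C)C)[C@:4]1([Cl:9])[Cl:3]`. The step drawn here, read from left to right, is an addition of a singlet carbene to an alkyne (a cyclopropene forms). Read the bonds off the drawing: C4-C2 forms, C4-C5 forms, and C2-C5 drops to a double bond.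

How high should the climb be? The forecaster reasoned that the two chlorines would stabilise the carbene and so raise the barrier. It argued that alkynes should react less readily than alkenes toward carbenes. It reasoned that the acetyl group on C2 should make the triple bond a poorer donor. The forecaster concluded that the barrier should stand clear of those of electron-rich alkenes.

And the energy of the whole step? The forecaster argued that trading a carbene and one pi bond for two sigma bonds should release a great deal of energy. It reasoned that the three-membered ring with its double bond should give part of that back. It concluded that the step should still run strongly downhill, though less so than forming a cyclopropane from an alkene.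

What does the calculation give? Energies are given in electronic energy at ωB97M-V/def2-TZVP//B3LYP-D3(BJ)/def2-SVP in the gas phase, unless something else is named, and a barrier is counted from the complex of the two partners. For this saddle point it finds a barrier of 3.9 kcal/mol in electronic energy above the complex of the two partners at ωB97M-V/def2-TZVP//B3LYP-D3(BJ)/def2-SVP in the gas phase. As for the height of the climb, the blind forecast of 12.0 kcal/mol for the barrier in electronic energy above the complex of the two partners at ωB97M-V/def2-TZVP//B3LYP-D3(BJ)/def2-SVP in the gas phase came out 8.1 kcal/mol too high.

How does that figure change with the kind of energy? One step along, you meet a barrier of 3.9 kcal/mol in electronic energy with zero-point energy above the complex of the two partners at ωB97M-V/def2-TZVP//B3LYP-D3(BJ)/def2-SVP in the gas phase. Then comes a barrier of 3.1 kcal/mol in enthalpy above the complex of the two partners at ωB97M-V/def2-TZVP//B3LYP-D3(BJ)/def2-SVP in the gas phase.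

The next stop on the way is a barrier of 6.2 kcal/mol in free energy (harmonic, 1 atm) above the complex of the two partners at ωB97M-V/def2-TZVP//B3LYP-D3(BJ)/def2-SVP in the gas phase. Now you need one definition. The free energy of activation is the gap in free energy between the saddle point and the minimum it is counted from, and it is the quantity that enters the rate of the step.

Switch the standard state and you have a barrier of 6.2 kcal/mol in free energy (harmonic, 1 M) above the complex of the two partners at ωB97M-V/def2-TZVP//B3LYP-D3(BJ)/def2-SVP in the gas phase. Treat the low modes the other way and you get a barrier of 5.2 kcal/mol in free energy (low modes after Grimme, 1 atm) above the complex of the two partners at ωB97M-V/def2-TZVP//B3LYP-D3(BJ)/def2-SVP in the gas phase. Its partner at the other standard state is a barrier of 5.2 kcal/mol in free energy (low modes after Grimme, 1 M) above the complex of the two partners at ωB97M-V/def2-TZVP//B3LYP-D3(BJ)/def2-SVP in the gas phase.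

What about the level of theory, with the structures left as they are? On the geometries optimised at B3LYP-D3(BJ)/def2-SVP, the saddle point's and those of the minima on both sides, the barrier in electronic energy above the complex of the two partners in the gas phase comes to 1.5 kcal/mol at B3LYP-D3(BJ)/def2-SVP, 2.0 kcal/mol at B3LYP-D3(BJ)/def2-TZVP, 3.6 kcal/mol at ωB97X-D/6-311+G(d,p) and 3.9 kcal/mol at ωB97M-V/def2-TZVP. Taking the shifts one at a time, in electronic energy in the gas phase, the change from B3LYP-D3(BJ)/def2-SVP to B3LYP-D3(BJ)/def2-TZVP//B3LYP-D3(BJ)/def2-SVP moves the barrier, counted from the complex of the two partners, by 0.5 kcal/mol, which counts as about the same. Likewise, in electronic energy in the gas phase, the change from B3LYP-D3(BJ)/def2-SVP to ωB97X-D/6-311+G(d,p)//B3LYP-D3(BJ)/def2-SVP raises the barrier, counted from the complex of the two partners, by 2.2 kcal/mol.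

Where does the step lead? The path ends in `CC(=O)C1=C(C(C)(C)C)C1(Cl)Cl`, with a reaction energy of -64.4 kcal/mol in electronic energy between the minima at the two ends of the path at ωB97M-V/def2-TZVP//B3LYP-D3(BJ)/def2-SVP in the gas phase. Beside it stands a reaction energy of -68.3 kcal/mol in electronic energy between the minima at the two ends of the path at B3LYP-D3(BJ)/def2-SVP in the gas phase. On the energy of the step as a whole, the blind forecast of -40.0 kcal/mol for the reaction energy in electronic energy between the minima at the two ends of the path at ωB97M-V/def2-TZVP//B3LYP-D3(BJ)/def2-SVP in the gas phase came out 24.4 kcal/mol too high.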